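`CC(C)[C:9](C)=[O+:1][BH3-:5]`

Bonds to make and break here: H5-C9 and B5-H5, in `CC(C)[C:9](C)=[O+:1][BH3-:5]>>CC(C)[C@@H:9](C)[O:1][BH2:5]`. The step drawn here, read from left to right, is a hydride shift from boron to carbon in the Lewis adduct of a borane and a carbonyl compound. The left side is the adduct of borane with methyl isopropyl ketone. O1 carries a formal positive charge and is joined to C9 by a double bond and to B5 by a single one. B5 carries a formal negative charge and three hydrogens, H5 among them. C9 bears a methyl group and an isopropyl group. The right side is a neutral alkoxyborane with no formal charges. H5-C9 is the new bond and B5-H5 is lost, with H5 passing from B5 to C9. C9-O1 drops to a single bond. On the right, C9 holds four different partners (methyl, isopropyl, the former H5 and O1) and is drawn as a stereocentre of one configuration. B5 there has two hydrogens and O1 as its neighbours. A reaction energy is the difference between the reactant and the product, each at its lowest located minimum; the geometries come from B3LYP-D3(BJ)/def2-SVP and stay the same at both levels; the comparison is of electronic energies in the gas phase. For this step the calculation gives a reaction energy of -33.9 kcal/mol at M06-2X/def2-TZVP and of -31.8 kcal/mol at ωB97M-V/def2-TZVP; the shift is +2.1 kcal/mol. For this class (253 counted steps), the median shift is +2.2 kcal/mol and eight of ten fall between +1.8 kcal/mol and +2.6 kcal/mol; among those counted, this step lies inside that span. As to a further step of the class, the reaction energy at ωB97M-V/def2-TZVP is estimated as the one at M06-2X/def2-TZVP plus 2.2 kcal/mol, with a margin of 0.4 kcal/mol, that span's farthest reach from its median; such a margin covers the move from one level to the other and says nothing of the error left at the second. Applied to this step, the rule turns -33.9 kcal/mol into -31.7 kcal/mol (plus 2.2 kcal/mol), where ωB97M-V/def2-TZVP gives -31.8 kcal/mol; the difference, 0.1 kcal/mol, is inside the margin.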